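Bonds to make and break, reading `COC[C@@H]1C[N:9]([Si:5](C)(C)C)[C:1]1=[O:8]>>COC[C@@H]1C[N:9]=[C:1]1[O:8][Si:5](C)(C)C`: Si5-O8 has to form and Si5-N9 has to break. The step drawn here, read from left to right, is a 1,3-shift of a silyl group from nitrogen to oxygen. The reactant is a four-membered lactam. Its ring runs from N9 to C1, on to a methine carbon, then to a methylene carbon and back to N9. N9 is the amide nitrogen, bonded to C1, to the ring methylene carbon and to Si5. Si5 carries three methyl groups, and with them it forms a trimethylsilyl group on N9. C1 is the carbonyl carbon: it is double-bonded to O8 and single-bonded to the ring methine carbon. That methine carbon bears one hydrogen and a methoxymethyl group. O8 has C1 as its one neighbour in the reactant. In the same step, N9-C1 rises to a double bond and C1-O8 drops to a single bond. O8 now bears C1 and Si5, and N9 bears C1 and the ring methylene carbon. The geometries come from B3LYP-D3(BJ)/def2-SVP; the barriers, electronic energies in the gas phase, count from the reactant at its lowest located minimum. Between B3LYP-D3(BJ)/def2-SVP and B3LYP-D3(BJ)/def2-TZVP this step's barrier moves by -0.5 kcal/mol: from 39.9 kcal/mol to 39.4 kcal/mol. Its class, 185 steps computed alike, has a median of -0.5 kcal/mol for that change, with eight of ten from -0.9 kcal/mol to -0.2 kcal/mol: this step lies inside that span. For a next step of this class computed alike, add the class's median to its barrier at B3LYP-D3(BJ)/def2-SVP and allow 0.4 kcal/mol either way for the barrier at B3LYP-D3(BJ)/def2-TZVP: the sum lay that near in eight of ten or more of the steps counted. This step's own barriers, 39.9 kcal/mol at B3LYP-D3(BJ)/def2-SVP and 39.4 kcal/mol at B3LYP-D3(BJ)/def2-TZVP, differ by 0.5 kcal/mol; adding the median gives 39.4 kcal/mol and leaves 0.0 kcal/mol: within the allowance. The 185 steps counted include this step.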